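`CC[C:3]#[N+:4][S-:1].Fc1cc(F)cc([C:7]#[N:6])c1`

Exam question: trace the addition of the nitrile sulfide to the cyano group on the difluorinated benzene ring along its reaction path, and say where the transition state lies.

The bonds to be made are C3-N6 and S1-C7, and no bond breaks in the drawing. The reaction as drawn is `CC[C:3]#[N+:4][S-:1].Fc1cc(F)cc([C:7]#[N:6])c1>>CC[c:3]1[n:4][s:1][c:7](-c2cc(F)cc(F)c2)[n:6]1`. The step drawn here, read from left to right, is a 1,3-dipolar cycloaddition of a nitrile sulfide to a cyano group.

The partner on the left, `CC[C:3]#[N+:4][S-:1]`, is a chain of three atoms, C3, N4 and S1. C3 carries the ethyl group, N4 has the formal positive charge and S1 has the formal negative charge. The partner on the right, `Fc1cc(F)cc([C:7]#[N:6])c1`, has its cyano group joined through C7 to a benzene ring with two fluorine atoms, each meta to that group, and N6 stands at the open end of the cyano group.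

C3 at one end of the chain has to reach N6, and S1 at the other end has to reach C7. N4 stays between C3 and S1, and C7 stays bonded to N6, so a ring closes through C3, N4, S1, C7 and N6. The product, `CC[c:3]1[n:4][s:1][c:7](-c2cc(F)cc(F)c2)[n:6]1`, has a ring of five members, with the ethyl group and the difluorinated benzene ring as its two substituents. C3-N4 and N6-C7 are drawn as triple bonds on the left and stand as ring bonds on the right.

To follow the path in numbers, two conventions are needed. Here, unless something else is named, an energy here is an electronic energy at B3LYP-D3(BJ)/def2-SVP in the gas phase and a barrier is counted from the complex of the two partners. Also, the bond orders are of Wiberg's kind, in the IAO basis and the charges are IAO charges. Along the path the bonds change in one stage.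

The atoms to read on the climb are C3 with N6 and S1 with C7: at 25% of the stretch of the path in which the bonds change, the electronic energy at B3LYP-D3(BJ)/def2-SVP in the gas phase is 12.2 kcal/mol above the complex of the two partners, with C3-N6 at 2.19 Å (bond order 0.19), S1-C7 at 2.67 Å (0.20).

Where does the transition state lie? 31% of the stretch of the path in which the bonds change lies before the transition state. How far have the bond changes come there? Judged by how far the bond changes have come at the transition state, 22% on average (under 40% early, over 60% late), the transition state is early; the per cent of the stretch says where it lies on the way, which is another measure. How high is the barrier at that saddle point? The calculation gives a barrier of 12.6 kcal/mol above the complex of the two partners, in electronic energy at B3LYP-D3(BJ)/def2-SVP in the gas phase. Beside it stands a barrier of 14.6 kcal/mol above the complex of the two partners, in electronic energy at ωB97M-V/def2-TZVP//B3LYP-D3(BJ)/def2-SVP in the gas phase.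

The atoms to read next are again C3 with N6 and S1 with C7: at 50% of the stretch of the path in which the bonds change, the electronic energy at B3LYP-D3(BJ)/def2-SVP in the gas phase is 6.7 kcal/mol above the complex of the two partners, with C3-N6 at 1.82 Å (bond order 0.61), S1-C7 at 2.44 Å (0.48). The point at 50% of that stretch is not the path's end: its energy stands 51.0 kcal/mol above the minimum at the product end of the path. Overall the step has a reaction energy of -44.3 kcal/mol between the minima at the two ends of the path, in electronic energy at B3LYP-D3(BJ)/def2-SVP in the gas phase.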